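The bonds to make and break can be read straight off `C[S:5]c1cc(F)cc(F)c1.C[C:8](=[O:6])[O:3][OH:2]>>C[S@:5](c1cc(F)cc(F)c1)=[O:2].C[C:8]([OH:6])=[O:3]`. S5-O2 forms and H2-O6 forms. O2-H2 breaks and O2-O3 breaks. O3-C8 rises to a double bond, and C8-O6 drops to a single bond. That makes two new bonds, two lost bonds and two bonds that trade order.

Start with the sulfide, `C[S:5]c1cc(F)cc(F)c1`. S5 carries a methyl group and a benzene ring, and the ring bears two fluorine atoms, each meta to S5. S5 has two bonds as drawn and no formal charge, and it keeps both of them through the step. Neither the methyl group nor the ring has a bond on the list of changes. All the work on this side falls to S5, which takes on one oxygen.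

Now the partner, `C[C:8](=[O:6])[O:3][OH:2]`. Its chain runs from the methyl group to C8, from C8 to O3, from O3 to O2, and from O2 to H2, with O6 as the carbonyl oxygen on C8. The outer oxygen, O2, is the one that ends up on sulfur. To get there it gives up both of its bonds, the one to O3 and the one to H2.

H2 stays within the acid part: as drawn it lands on O6. That swaps the roles of the two oxygens left on C8. O6 starts as the carbonyl oxygen and ends as the hydroxyl oxygen, while O3 starts in the peroxide link and ends as the carbonyl oxygen. The acid that comes out is `C[C:8]([OH:6])=[O:3]`, and the sulfoxide `C[S@:5](c1cc(F)cc(F)c1)=[O:2]` carries O2 on S5 and is drawn as one of its two mirror-image forms.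

All of this is one step, with one saddle point between the two starting molecules and the two products. How high is that saddle point?

Each number in a solvent rests on single points at the gas-phase geometries, in electronic energy at B3LYP-D3(BJ)/def2-SVP, and is set against the gas phase; the barrier is counted from the complex of the two partners; up to 0.5 kcal/mol counts as about the same. For the step as drawn the calculation finds a barrier of 18.2 kcal/mol in the gas phase. In the conductor-like model acetonitrile lowers the barrier by 3.8 kcal/mol and toluene lowers it by 2.0 kcal/mol. In SMD acetonitrile lowers the barrier by 2.0 kcal/mol and toluene lowers it by 1.3 kcal/mol. For acetonitrile SMD leaves the barrier 1.8 kcal/mol above the conductor-like model's, the larger of the two gaps between the models. The charges are IAO charges. The named atoms are S5 of the sulfide and H2, O2, O3, O6 and C8 of the peroxy acid; at them S5-O2 and H2-O6 form, O2-H2 and O2-O3 break, O3-C8 rises to a double bond and C8-O6 drops to a single bond. The named atoms bear 0.68 e more charge, whatever its sign, at the transition state than at the reactant end of the path. In every 100 steps computed alike whose named atoms bear over 0.10 e more charge, signs aside, at the transition state, acetonitrile in the conductor-like model lowers the barrier in 62, raises it in 17 and leaves it about the same in 21: this step belongs to the 62 with the lower barrier; in SMD acetonitrile lowers this step's barrier.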